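What happens to the barrier of this nitrous oxide cycloaddition when the propyl group on the alkene gives way to a cyanomethyl group?

Let us begin with what the drawing shows. The propyl member is `[N-:9]=[N+:8]=[O:2].CCC/[CH:3]=[CH:7]/C>>CCC[C@@H:3]1[O:2][N:8]=[N:9][C@H:7]1C`. Its alkene, `C/[CH:7]=[CH:3]/CCC`, has a methyl group on C7 and a propyl group on C3. In the cyanomethyl member, `C/[CH:7]=[CH:3]/CC#N`, C7 keeps its methyl group and C3 carries a methylene with a cyano group on it. Nitrous oxide, `[N-:9]=[N+:8]=[O:2]`, is the partner in both. Two bonds form, O2-C3 and N9-C7, and a five-membered ring closes with C3, O2, N8, N9 and C7 in it. The varied group stands directly on C3, a carbon of a new bond, and the cyano group sits one carbon away from C3.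

Now, what would one expect from these structures alone? The forecaster reasoned that the alkene pi bond gives electron density to nitrous oxide in the approach. It expected donating groups to lower the barrier and withdrawing groups to raise it. Propyl should act as a mild donor. The cyano group should pull density through the bonds and leave the alkene a poorer donor. The forecaster judged that pull to be inductive only. The forecaster concluded that the propyl member would have the lower barrier, and it guessed a figure for the gap.

The setting, unless another is named: electronic energy, ωB97M-V/def2-TZVP//B3LYP-D3(BJ)/def2-SVP, the gas phase, with a barrier measured from the separated molecules. On the direction of the effect, the blind forecast that the propyl member would have the lower barrier holds: the barrier in electronic energy above the separated molecules at ωB97M-V/def2-TZVP//B3LYP-D3(BJ)/def2-SVP in the gas phase for the propyl member, 28.2 kcal/mol, is lower than that for the cyanomethyl member, 30.2 kcal/mol. The blind forecast of 1.5 kcal/mol for the gap by which the propyl member would lie below the other, both barriers taken in electronic energy above the separated molecules at ωB97M-V/def2-TZVP//B3LYP-D3(BJ)/def2-SVP in the gas phase, came out 0.5 kcal/mol too small, which counts as a hit. Stated from one member to the other, the barrier in electronic energy above the separated molecules at ωB97M-V/def2-TZVP//B3LYP-D3(BJ)/def2-SVP in the gas phase of the propyl member lies 2.0 kcal/mol below that of the cyanomethyl member.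

Next, look inside each transition state. The change stands on C3. The bond to ask about next is O2-C3, then N9-C7, and with them the charges on O2, C3, N9 and C7. By bond order is meant the Wiberg bond order in the IAO basis, by charge the IAO charge, at B3LYP-D3(BJ)/def2-SVP. Set beside each other, the two members are about the same in the mean share of their change in bond order that the two forming bonds have made, the charge on O2, the charge on N9, the charge on C3, the charge on C7 and the synchronicity, all at the transition state. For the position along the path, the transition state is early in both members.

Then the step ends in the closed rings, `CCC[C@@H]1ON=N[C@H]1C` and `C[C@H]1N=NO[C@@H]1CC#N`, and there the reaction energy in electronic energy between the separate, relaxed molecules of the two sides at ωB97M-V/def2-TZVP//B3LYP-D3(BJ)/def2-SVP in the gas phase for the cyanomethyl member, -13.2 kcal/mol, is higher than that for the propyl member, -14.6 kcal/mol. You can set a second pair of barriers beside the first: the barrier in electronic energy above the separated molecules at B3LYP-D3(BJ)/def2-SVP in the gas phase for the cyanomethyl member, 24.8 kcal/mol, is higher than that for the propyl member, 22.9 kcal/mol.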